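Let us put on the board what the forecaster could see, and what was hidden. Visible were the two drawn structures, the list of bonds that change, and the method to be used. Hidden was every number of the calculation. The reactant is `C[C:5]1=[C:9](N)C=[C:7](O)[C:3]1=O`, a ring of five carbons carrying a methyl group on C5, an amino group on C9, a hydroxy group on C7 and the carbonyl carbon C3. The product is `C[C:5](=[C:3]=O)[C:9]1(N)C=[C:7]1O`. Reading one against the other, we see that C3-C7 breaks and C7-C9 forms. A ring of three carbons closes at C9, and C3 ends up outside any ring as the middle carbon of a ketene on C5.

Now the reasoning from the drawings alone. The forecaster pictured C7 swinging from C3 over to C9 in a single motion, with C7 partly bonded to both carbons on the way. It reasoned that the amino group on C9 would feed electron density toward the new bond, and that this should take something off the barrier. The forecaster thought the hydroxy group would steady the migrating carbon. Against these helps, the forecaster argued that the small ring and the loss of the conjugated cyclic dienone should place the product above the reactant in energy. From that imbalance the forecaster inferred that the transition state should look like the product. The breaking bond was expected to be stretched already, and the forming bond was expected to be close to made.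

We turn to the optimised saddle point, where the reacting atoms C3, C5, C9 and C7 make up a ring of four. We begin with the new bond of the small ring. The calculation places C7-C9 at 1.84 Å at the transition state, against C7-C9 at 1.48 Å at the product end of the path. On this distance, the blind forecast of 1.90 Å for C7-C9 at the transition state came out 0.06 Å too long, which counts as a hit. Next we look at the bond that opens the ring of five. It starts with C3-C7 at 1.55 Å at the reactant end of the path, and the saddle point has C3-C7 at 2.59 Å at the transition state. The forecast of 2.10 Å for C3-C7 came out 0.49 Å too short.

How far has each bond come? A word on conventions before we answer: charges are IAO charges and bond orders are Wiberg bond orders in the IAO basis, at B3LYP-D3(BJ)/def2-SVP. Counted that way, C3-C7 has made 90% of its change in bond order at the transition state, while C7-C9 has made 55% of its change in bond order. The computed structure also shows a C3-C5 bond order of 1.61 and a C9-C5 bond order of 1.01. Across the pair, on average the two forming and breaking bonds stand at 73% of their change in bond order. Where on the path does the saddle point lie? Here the blind forecast that the transition state would be late holds: the transition state is late.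

That leaves the energies, and for them we need one more convention: unless something else is named, an energy here is an electronic energy at ωB97M-V/def2-TZVP on geometries from B3LYP-D3(BJ)/def2-SVP in the gas phase, and a barrier is counted from the minimum at the reactant end of the path. Between reactant and product we find a reaction energy in electronic energy between the minima at the two ends of the path at ωB97M-V/def2-TZVP//B3LYP-D3(BJ)/def2-SVP in the gas phase that comes to 60.8 kcal/mol. The climb to the saddle point comes out as a 79.4 kcal/mol barrier in electronic energy above the minimum at the reactant end of the path at ωB97M-V/def2-TZVP//B3LYP-D3(BJ)/def2-SVP in the gas phase. For this height, the blind forecast of 39.0 kcal/mol for the barrier in electronic energy above the minimum at the reactant end of the path at ωB97M-V/def2-TZVP//B3LYP-D3(BJ)/def2-SVP in the gas phase came out 40.4 kcal/mol too low.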